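At the reactant end of the path, before any bond has started to change, the molecule is the cyclopentadiene `C[Si](C)(C)[C:4]1=[CH:9][CH:8]=[CH:2][C@@H:1]1[SiH3:3]`; the product at the other end is `C[Si](C)(C)[C:4]1=[CH:1][C@@H:2]([SiH3:3])[CH:8]=[CH:9]1`. As drawn, from left to right, this step is a [1,5]-sigmatropic shift of a silyl group around a cyclopentadiene ring.

Take the reactant ring atom by atom. It has five members, joined in the sequence C1, C2, C8, C9, C4 and back to C1. C2 and C8 share a double bond, and so do C9 and C4. C1 carries four single bonds: to C2, to C4, to a hydrogen and to Si3. Si3 is the silicon of the silyl group, which bears three hydrogens. C4 bears the other silicon group of the molecule, a trimethylsilyl group, and no hydrogen. C2, C8 and C9 each bear one hydrogen.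

The reacting carbons are C1, which holds the silyl group, and its ring neighbour C2, which holds a hydrogen. The other ring neighbour of C1 is C4, so the trimethylsilyl group stands directly next to the carbon that gives up the silyl group.

Across the arrow, one bond forms and one breaks, and both involve Si3: Si3-C2 forms and Si3-C1 breaks. The ring stays intact, and the remaining four changes among its carbons are changes of order. C1-C4 rises to a double bond, and C8-C9 rises to a double bond. C2-C8 drops to a single bond, and C9-C4 drops to a single bond.

In the product, C2 is the ring carbon with four single bonds: to C1, to C8, to a hydrogen and to Si3. C1 keeps its hydrogen and now shares a double bond with C4, and C8 shares a double bond with C9. The trimethylsilyl group stands on C4 on both sides of the arrow. In the reactant, the two silicon groups stand on adjacent ring carbons. In the product, C1 stands between the carbon that bears the silyl group and the carbon that bears the trimethylsilyl group.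

Counted from the minimum at the reactant end of the path, the energies are electronic, at B3LYP-D3(BJ)/def2-SVP in the gas phase; how far a bond has come is measured by the share made of its change in Wiberg bond order from end to end of the path. 14.5 kcal/mol up to the saddle point, +1.5 kcal/mol from end to end of the path. The saddle point has Si3-C2 at 2.14 Å (bond order 0.45) and Si3-C1 at 2.16 Å (bond order 0.42). At the saddle point the two forming and breaking bonds have come 52% of their way on the mean; its class, 152 steps computed alike, has a median of 51%, with eight of ten from 49% to 54%: this step lies inside that span. Cut in two at their median reaction energy, +1.4 kcal/mol, these steps part so: the half with the lower reaction energies has its saddle points at a median of 50%, the other half at 52%: in this class the bonds have come less far at the saddle points of the steps with the lower reaction energies; this step is of the half with the higher reaction energies. The 87 classes computed alike, cut in three by their median reaction energies: in the most downhill third (-107.9 kcal/mol to -31.5 kcal/mol) the classes' saddle points lie at a median of 27%, in the middle third at 39%, in the third at the uphill end (-9.5 kcal/mol to +39.7 kcal/mol) at 51%; this step's class, at +1.4 kcal/mol, is of the last third; for related steps textbooks know this direction, the more downhill the earlier the saddle point, as the Hammond postulate. Within 3 points of the median of this step's class: there lie eight of ten or more of its steps, and so much a next step of the class has to allow for; less far the lower that next step's reaction energy.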